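`C/[CH:3]=[C:5](N)/[CH:7]=[C:4](/C)N`

Notes to self: the bonds to make and break here run among C3, C4, C5 and C7, in `C/[CH:3]=[C:5](N)/[CH:7]=[C:4](/C)N>>C[CH:3]1[C:5](N)=[CH:7][C:4]1(C)N`. Sorted by what happens to the bonds, this step stands with steps that start from one molecule, from a public data set, recomputed alike, in which likewise a carbon-carbon bond forms, a carbon-carbon single bond becomes a double bond and two carbon-carbon double bonds become single bonds. The class takes in which changing bonds share an atom and leaves out all else in a structure; in size the members go up to 10 non-hydrogen atoms. The reactant is a single open-chain diene, its four-carbon core running C3, C5, C7, C4: C3 double-bonded to C5, C5 singly bonded to C7, C7 double-bonded to C4. C3, one end of the diene, carries a hydrogen and a methyl group. C4, the other end, carries a methyl group and an amino group. Inside the chain, C5 has an amino group and C7 has a hydrogen. The new bond is C3-C4, joining the two ends of the diene. C3-C5 drops to a single bond, C4-C7 drops to a single bond, and C5-C7 rises to a double bond. At the saddle point the reacting atoms form a ring of four atoms. The product is a cyclobutene, and what is new in it is the four-carbon ring closed by C3-C4, with the ring's double bond at C5-C7; C3 is now a saturated ring carbon bearing a hydrogen and a methyl group, C4 a saturated ring carbon bearing a methyl group and an amino group, and the alkene carbons C5 and C7 bear an amino group and a hydrogen. Barriers from the minimum at the reactant end of the path, in electronic energy, in the gas phase, on geometries optimised at B3LYP-D3(BJ)/def2-SVP. Between M06-2X/def2-TZVP and ωB97M-V/def2-TZVP this step's barrier moves by -1.5 kcal/mol: from 52.6 kcal/mol to 51.1 kcal/mol. That move has a median of -1.5 kcal/mol in its class (388 steps computed alike) and runs from -1.9 kcal/mol to -1.1 kcal/mol in eight of ten: this step lies inside that span. The rule to carry over to a next step of this class computed alike: barrier at M06-2X/def2-TZVP plus the class's median gives the barrier at ωB97M-V/def2-TZVP, within 0.4 kcal/mol for eight of ten or more of the steps counted. This step itself: 52.6 kcal/mol at M06-2X/def2-TZVP against 51.1 kcal/mol at ωB97M-V/def2-TZVP, 1.5 kcal/mol apart; with the median added 51.1 kcal/mol, 0.0 kcal/mol apart: within the allowance. The 388 steps counted include this step.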